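`COC/[C:2](C)=[S+:8]/[O-:4].FC(F)(F)[C:6]#[C:7]C(F)(F)F`

Five atoms make up the ring in which the bonds change: C2, S8, O4, C7 and C6. Here is the reaction as drawn, with those atoms labelled: `COC/[C:2](C)=[S+:8]/[O-:4].FC(F)(F)[C:6]#[C:7]C(F)(F)F>>COC[C@@:2]1(C)[S:8][O:4][C:7](C(F)(F)F)=[C:6]1C(F)(F)F`. As drawn, from left to right, this step is a 1,3-dipolar cycloaddition of a sulfine (a thiocarbonyl oxide) to an alkyne.

As a synthetic chemist I read the left side like this. The sulfine has C2 double-bonded to S8 and S8 single-bonded to O4, with a formal plus charge on the sulfur and a formal minus charge on the oxygen. C2 also carries a methyl group and a methoxymethyl group. The alkyne is C6 triple-bonded to C7, and each of those two carbons holds a trifluoromethyl group.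

On the right side the formal charges are gone and the five atoms are closed into one ring. Two bonds form: C2-C6 and O4-C7. C2-S8 drops to a single bond. C6-C7 is drawn as a triple bond on the left and as a double bond on the right. S8 stays joined to both C2 and O4. C2 now has four different neighbours, namely the methyl group, the methoxymethyl group, S8 and C6, and the right side is drawn with one defined configuration at that carbon.

That leaves what a drawing cannot tell me. Where along the path does the transition state lie? How high is the climb to it? Do C2-C6 and O4-C7 change together or one after the other? And how much energy separates the two ends of the path?

Two conventions apply to everything that comes next. The level is B3LYP-D3(BJ)/def2-SVP in the gas phase and the energies are given in electronic energy, unless something else is named; a barrier is counted from the complex of the two partners. By bond order is meant the Wiberg bond order in the IAO basis.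

On the path, I want to watch two distances between the partners: the one from C2 to C6 and the one from O4 to C7. At 2% of the stretch of the path in which the bonds change the electronic energy at B3LYP-D3(BJ)/def2-SVP in the gas phase is 7.3 kcal/mol above the complex of the two partners, with C2-C6 at 2.89 Å (bond order 0.04), O4-C7 at 2.41 Å (0.09).

Next I look for the highest point on the way. The transition state lies at 41% of the stretch of the path in which the bonds change. The calculation gives the climb to that saddle point as a barrier of 13.1 kcal/mol in electronic energy above the complex of the two partners at B3LYP-D3(BJ)/def2-SVP in the gas phase. Beside it stands a barrier of 19.2 kcal/mol in electronic energy above the complex of the two partners at ωB97M-V/def2-TZVP//B3LYP-D3(BJ)/def2-SVP in the gas phase. Judged by how far the bond changes have come, the transition state is early.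

Now for the two new bonds. Along the path the bonds change in one stage. Bond by bond, C2-C6 reaches half of its change at 59% of the stretch of the path in which the bonds change, and O4-C7 reaches half of its change at 51% of that stretch.

Past the saddle point, the thing to look at is the same pair of distances in the ring. At 76% of the stretch of the path in which the bonds change the electronic energy at B3LYP-D3(BJ)/def2-SVP in the gas phase is 13.0 kcal/mol below the complex of the two partners, with C2-C6 at 2.03 Å (bond order 0.75), O4-C7 at 1.43 Å (0.99). At 76% of that stretch the path is not yet at its end: the energy there lies 45.4 kcal/mol above the minimum at the product end of the path. The step comes out with a reaction energy of -58.4 kcal/mol in electronic energy between the minima at the two ends of the path at B3LYP-D3(BJ)/def2-SVP in the gas phase. Oxidised sulfur needs a larger basis than def2-SVP. With the geometries unchanged, a better level, ωB97M-V/def2-TZVP, gives this step a reaction energy of -50.8 kcal/mol.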